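`C[N+:1](=[CH2:2])[CH2-:5].COC(=O)O[CH:8]=[CH2:6]>>COC(=O)O[C@@H:8]1[CH2:5][N:1](C)[CH2:2][CH2:6]1`

`C[N+:1](=[CH2:2])[CH2-:5].C[CH:8]=[CH2:6]>>C[N:1]1[CH2:2][CH2:6][C@H:8](C)[CH2:5]1`

The two reactions shown share their class: either one, taken from left to right as drawn, is a 1,3-dipolar cycloaddition of an azomethine ylide to an alkene.

Both members have the same azomethine ylide on the left-hand side: N1 bears a methyl group and the positive formal charge, and it is doubly bonded to the methylene carbon C2 and singly bonded to C5, the carbon with the negative formal charge. Beside the ylide stands an alkene with the double bond C6-C8, of which C6 is the methylene end. The right-hand side of each reaction is a single neutral molecule with a saturated ring of five atoms, running N1, C2, C6, C8, C5. This ring has two bonds that the left-hand side lacks: C2-C6 and C5-C8 are new bonds. Both double bonds are gone: C2-N1 drops to a single bond, and C6-C8 drops to a single bond. The formal charges on N1 and C5 are gone as well. The one group that changes is the substituent on C8. In the methoxycarbonyloxy member, C8 carries a methoxycarbonyloxy group, attached through an oxygen atom; in the methyl member, C8 carries a methyl group. On both sides of each reaction, the group sits directly on C8, an atom whose bonds change.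

Structures are not part of the comparison: reactants and products are the gas-phase ones in both media; neither the kind of energy nor the level changes: each number is an electronic reaction energy at B3LYP-D3(BJ)/def2-SVP; reaction energies are ranked with their signs, the more negative being the lower, and not ranked at 1.0 kcal/mol or less apart; for both members the reaction energy is taken between the separate, relaxed molecules of the two sides, right-hand side less left-hand side.

For the reaction energy in the gas phase the calculation returns -70.7 kcal/mol for the methoxycarbonyloxy member and -69.1 kcal/mol for the methyl member; the two differ by 1.6 kcal/mol, with the methoxycarbonyloxy member the lower.

The methoxycarbonyloxy member's reaction energy in a conductor-like polarizable continuum model of toluene amounts to -69.5 kcal/mol, the methyl member's to -67.4 kcal/mol; the difference comes to 2.1 kcal/mol, and the lower value belongs to the methoxycarbonyloxy member.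

On paper, the methyl member's reaction forwards and the methoxycarbonyloxy member's backwards add up to an exchange, whose energy is the methyl member's reaction energy less the methoxycarbonyloxy member's.

Putting the conductor-like model of toluene in place of the gas phase shifts the methoxycarbonyloxy member's reaction energy by +1.2 kcal/mol and the methyl member's by +1.7 kcal/mol; the difference reads +1.6 kcal/mol in the gas phase and +2.1 kcal/mol in the conductor-like model of toluene and so changes by 0.5 kcal/mol.

For 381 pairs from 354 reactions of the class, 0.3 kcal/mol is the median size of a difference's change, 2.3 kcal/mol that of a reaction energy's shift; in eight pairs out of ten the change is 0.5 kcal/mol or less; of 298 pairs with a lower member in the gas phase, that member is still the lower in the conductor-like model of toluene in 288, the other one in none, and the call is too close in 10; this pair was itself counted.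

For one more pair from the class, the difference in the gas phase is kept as the estimate in the conductor-like model of toluene, with 0.5 kcal/mol either way covering eight cases out of ten; of the 298 ranked pairs the ranking survives in 288; one reaction energy alone shifts by 2.3 kcal/mol in the median, at least double the 0.3 kcal/mol of a difference; whether the continuum model is right in itself, these counts do not say.

The rule, applied to this pair, misses by 0.5 kcal/mol, within the 0.5 kcal/mol allowed; in the gas phase as in the conductor-like model of toluene, the lower reaction energy belongs to the methoxycarbonyloxy member.

How often such an estimate holds was counted on some computed cases of the class; for further cases it may hold less often.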